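`CO/[CH:6]=[CH:7]/[CH:2]=[CH:8]/COC/[CH:4]=[CH:3]/C(F)(F)F`

A: A methoxy group sits on C6 and a trifluoromethyl group sits on C3. C8 and C4 are linked through a methylene group, an ether oxygen and a second methylene group. The reaction as drawn is `CO/[CH:6]=[CH:7]/[CH:2]=[CH:8]/COC/[CH:4]=[CH:3]/C(F)(F)F>>CO[C@H:6]1[CH:7]=[CH:2][C@H:8]2COC[C@@H:4]2[C@H:3]1C(F)(F)F`.

B: Which bonds form?

A: Two bonds form, C6-C3 and C8-C4. C7-C2 rises to a double bond, while C6-C7, C2-C8 and C3-C4 each drop to a single bond.

As drawn, from left to right, this step is an intramolecular Diels-Alder reaction.

A: The product as drawn holds a six-membered carbon ring fused to a five-membered ring that contains the oxygen. The ring fusion at the transition state is trans.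

B: What would one expect from the structures alone?

A: The forecaster reasoned that the methoxy group would place the nucleophilic character at C8. It reasoned that the trifluoromethyl group would make C4 the electrophilic carbon. The forecaster argued that the short tether should hold that same pair close. It expected a single stage with no intermediate, and it expected C8-C4 to change ahead of C6-C3. The forecaster expected the polar activation and the tether to lower the barrier. The short tether and the trans fusion should raise it again, in the forecaster's view. It reasoned that the polar activation should keep the transition state from being late, and that the cost of the tether should keep it from being very early. The forecaster expected a central transition state.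

B: Then let us follow the path.

A: The level is B3LYP-D3(BJ)/def2-SVP in the gas phase and the energies are given in electronic energy, unless something else is named; a barrier is counted from the minimum at the reactant end of the path. The charges are IAO charges and the bond orders are of Wiberg's kind, in the IAO basis.

B: Look at C6-C3 and C8-C4 on the climb.

A: 27% into the stretch of the path in which the bonds change, the electronic energy at B3LYP-D3(BJ)/def2-SVP in the gas phase stands at 13.9 kcal/mol above the minimum at the reactant end of the path; C6-C3 is 2.64 Å long (bond order 0.12), C8-C4 is 2.26 Å long (0.21).

B: Where does the transition state lie?

A: The transition state lies at 43% of the stretch of the path in which the bonds change. The blind forecast that the transition state would be central does not hold: judged by how far the bond changes have come, the transition state is early.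

B: How high is that saddle?

A: The calculation finds a barrier in electronic energy above the minimum at the reactant end of the path at B3LYP-D3(BJ)/def2-SVP in the gas phase that comes to 16.8 kcal/mol. Beside it stands a barrier in electronic energy above the minimum at the reactant end of the path at ωB97M-V/def2-TZVP//B3LYP-D3(BJ)/def2-SVP in the gas phase that comes to 20.6 kcal/mol. On the height, the blind forecast of 24.0 kcal/mol for the barrier in electronic energy above the minimum at the reactant end of the path at B3LYP-D3(BJ)/def2-SVP in the gas phase was 7.2 kcal/mol too high.

B: How do C8-C4 and C6-C3 stand at the transition state?

A: At the transition state, C6-C3 is less advanced than C8-C4. C8-C4 is half changed at 45% of the stretch of the path in which the bonds change, and C6-C3 is half changed at 59% of that stretch. The blind forecast that C8-C4 would change before C6-C3 along the path has the numbers leaning in its favour: they put C8-C4 ahead, though not by enough on every measure for a firm call.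

B: And the shape of the path?

A: The forecast that the path would run in one stage holds: the path has a single stage.

B: Look again at C6-C3 and C8-C4, at the close of the stretch.

A: 100% into the stretch of the path in which the bonds change, the electronic energy at B3LYP-D3(BJ)/def2-SVP in the gas phase stands at 11.5 kcal/mol below the minimum at the reactant end of the path; C6-C3 is 1.76 Å long (bond order 0.85), C8-C4 is 1.56 Å long (0.94). The point at 100% of that stretch is not the path's end: its energy stands 11.9 kcal/mol above the minimum at the product end of the path. The calculation gives a reaction energy in electronic energy between the minima at the two ends of the path at B3LYP-D3(BJ)/def2-SVP in the gas phase that comes to -23.4 kcal/mol.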